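A: Here are the two starting structures as drawn: `O=[C:2]1[O:3][NH:4][NH:5][CH2:12]1` for the first reaction and `C=[C:11]1[CH-:9][C@@H:1](C)[N+:7]1(N)N` for the second reaction.
B: Read me the first reaction's molecule atom by atom.
A: It is a five-membered ring. Going round, the ring atoms are C2, O3, N4, N5 and C12. C2 carries a carbonyl oxygen outside the ring, and with O3 next to it that makes a cyclic ester group. N4 and N5 are neighbours and each bears one hydrogen. C12 is a methylene that joins N5 back to C2. The drawing shows no formal charge on any atom.
B: And the second reaction's molecule?
A: It is a four-membered ring made of C11, C9, C1 and N7. N7 is drawn positive, with four bonds: two into the ring and two to amino groups. C9 is drawn negative and bears one hydrogen. C1 bears a methyl group and a hydrogen, and it is marked as a stereocentre. C11 carries a methylene group outside the ring through a double bond.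
B: Where does each of them end up? Take them in turn.
A: The whole change in the first reaction is `O=[C:2]1[O:3][NH:4][NH:5][CH2:12]1>>[H]/[N:4]=[NH+:5]\[CH2-:12].[O+]#[C:2][O-:3]`. C12-C2 breaks and N4-O3 breaks. Two cuts in one ring leave two fragments. N4-N5 rises to a double bond.
B: What are the fragments?
A: One is `[H]/[N:4]=[NH+:5]\[CH2-:12]`, a chain of N4, N5 and C12 with a positive charge drawn on N5 and a negative one on C12. Every hydrogen of these three atoms stays on the atom that bore it at the start. The other is `[O+]#[C:2][O-:3]`, in which C2 stands between its two oxygens. By its atoms it is carbon dioxide, drawn here with a triple bond to the former carbonyl oxygen and a negative charge on O3.
B: Now the second reaction.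
A: Its whole change is `C=[C:11]1[CH-:9][C@@H:1](C)[N+:7]1(N)N>>C=[C:11](/[CH:9]=[CH:1]\C)[N:7](N)N`. N7-C1 breaks. That is one cut in one ring, and what remains is an open chain. C9-C1 rises to a double bond. In the product drawing the charges on N7 and C9 are gone. N7 stays attached to C11 and keeps its two amino groups. The chain now holds two carbon-carbon double bonds: the methylene on C11, there from the start, and the one between C9 and C1. The methyl group is still on C1.
B: Where are the two alike, going by the drawings alone?
A: Each starts as a single ring that holds nitrogen, and each ring opens. In each, one of the cut bonds ends at a ring nitrogen, and a single bond next to a cut is redrawn as a double bond.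
B: And where do they part?
A: The ring sizes differ, and so does the number of cuts. Oxygen appears in one and is absent from the other. The charges run in opposite directions: one drawing starts neutral and ends with charges, the other starts with charges and ends neutral. One has a methyl group and amino groups as substituents, the other has none.
B: How many molecules are there at the end of each, and is a hydrogen among the reacting atoms?
A: Counting it out, the first reaction's one reactant molecule ends as two molecules, the second reaction's stays one; in neither is a hydrogen among the atoms whose bonds form or break.
B: How high is each barrier, and what does each kind of energy make of it?
A: The level is ωB97M-V/def2-TZVP on geometries from B3LYP-D3(BJ)/def2-SVP in the gas phase throughout; each barrier is counted from the minimum at the reactant end of the path. Zero-point and thermal terms come from the frequencies at B3LYP-D3(BJ)/def2-SVP, at 298.15 K. The first reaction's barrier in kcal/mol: electronic energy 11.9; with zero-point energy 10.8; enthalpy 10.8; free energy (harmonic, 1 atm) 10.8; free energy (low modes after Grimme, 1 M) 10.8. From electronic energy to free energy, the second reaction's barrier in kcal/mol reads 12.6, 11.4 (zero-point energy added), 11.2 (enthalpy), 11.7 (free energy, harmonic, 1 atm), 11.6 (free energy, low modes after Grimme, 1 M).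
B: What does zero-point energy do to each?
A: In the calculation, zero-point energy shifts the first reaction's barrier by -1.1 kcal/mol and the second's by -1.2 kcal/mol: the two steps are about the same.
B: And going on from enthalpy to free energy?
A: For that step, going from enthalpy to free energy (harmonic, 1 atm) moves the first reaction's barrier by 0.0 kcal/mol and the second's by +0.5 kcal/mol: about the same step in both.
B: The last kind of energy also changes the standard state. What does that do?
A: Moving the standard state from 1 atm to 1 M leaves both free-energy barriers as they are: in each reaction one species goes in and one saddle point comes out.
B: How do the two zero-point steps sit among other computed reactions of their own kinds?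
A: Set against its own class, the first reaction's zero-point step, -1.1 kcal/mol, lies above the last tenth of the 1,588 computed reactions in which one molecule ends as more: median -4.2 kcal/mol, first and last tenth -6.1 kcal/mol and -2.3 kcal/mol. For the other one, the second reaction's zero-point step, -1.2 kcal/mol, lies between the first and the last tenth of the 5,363 computed reactions in which one molecule stays one: median -2.2 kcal/mol, first and last tenth -3.9 kcal/mol and -0.9 kcal/mol.
B: What is the gap between the two barriers at either end of the series?
A: Computed at both ends, counted as the first reaction's barrier less the second's, the gap is -0.7 kcal/mol in electronic energy and -0.8 kcal/mol in free energy (low modes after Grimme, 1 M): it has moved by less than 1.0 kcal/mol.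
B: Is there a count over pairs like this one?
A: There is: in 66 of 100 pairs of this kind the zero-point step is the lower for the reaction whose molecule ends as more; in this pair the two steps are about the same.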